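A: The forecaster could see the drawn reactant `CCCCC(O)(O)C=O`, the drawn product `CCC(O)(O)C1OC1C`, the list of bonds that change, and what was asked. It saw no geometry of the saddle point and no energy.

B: Then read the drawing for me, with labels.

A: Here is the labelled reaction: `C[CH2:5][CH2:9]CC(O)(O)[CH:1]=[O:6]>>C[CH:5]1[O:6][CH:1]1C(O)(O)C[CH3:9]`. In the reactant C5 carries H5 and is bonded to C9, and C1 and O6 make up the aldehyde group. In the product C5 sits in a three-membered ring with C1 and O6. Between the two pictures C5-H5 breaks and C9-C5 breaks. C9-H5 forms, C5-C1 forms and C5-O6 forms. C1-O6 drops to a single bond.

B: What did the forecaster make of that?

A: The forecaster pictured C5 as a carbene-like fragment, generated and inserted into the carbonyl group within one transition state. It reasoned that four bonds change at one centre while the carbonyl double bond is used up, so the transition state should be highly distorted. The forecaster judged that the neighbouring groups could offer only weak help. It therefore expected a very demanding barrier.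

B: And the geometry?

A: The forecaster thought the hydrogen shift from C5 to C9 should be roughly in the middle, with C5-H5 stretched accordingly. It expected the C5-O6 contact to remain long compared with its value in the ring. The forecaster reasoned that breaking at C5 would be advanced while ring closure would hang back, so it guessed a central transition state.

B: Now the saddle point. What distances does the calculation give?

A: The calculated saddle point has C9-H5 at 1.30 Å and C5-C1 at 1.74 Å and C5-O6 at 2.49 Å and C5-H5 at 1.22 Å and C9-C5 at 1.87 Å at the transition state.

B: Before bond orders, say what kind they are.

A: As for the definitions, the bond orders are of Wiberg's kind, in the IAO basis and the charges are IAO charges, at B3LYP-D3(BJ)/def2-SVP on the data set's geometries. For the ring, the calculation gives a C5-C1 bond order of 0.68 at the transition state and a C5-O6 bond order of 0.11. For the carbonyl group it gives a C1-O6 bond order of 1.35.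

B: How far has each bond of the ring come?

A: On the carbon-carbon closure, C5-C1 stands at 70% of its change in bond order. On the carbon-oxygen closure, C5-O6 stands at 11% of its change in bond order. Comparing the two, at the transition state, C5-O6 is less advanced than C5-C1.

B: And the bonds of the hydrogen shift and the chain?

A: For the hydrogen, C5-H5 stands at 51% of its change in bond order at the transition state, and C9-H5 stands at 38% of its change in bond order. For the chain, C9-C5 stands at 48% of its change in bond order. Over all of them, on average the several forming and breaking bonds stand at 44% of their change in bond order. The calculation also gives a synchronicity of 0.78 at the transition state.

B: Where does the charge sit?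

A: The calculation puts a charge of -0.64 e on O6 at the transition state and a charge of 0.26 e on H5.

B: Energies, then. State the convention.

A: For the energies, the level is B3LYP-D3/TZVP in the gas phase and the energies are given in electronic energy, unless something else is named; a barrier is counted from the reactant as the data set optimised it on its own. The saddle point and the energies, at B3LYP-D3/TZVP, come from the RGD1 data set, which assigned the saddle point to this reaction with a trained classifier and reports no path followed from it at a DFT level; ours, on the data set's geometries, are the bond orders and charges, at B3LYP-D3(BJ)/def2-SVP. The calculation gives a barrier in electronic energy at B3LYP-D3/TZVP in the gas phase (above the reactant as the data set optimised it on its own) that comes to 92.2 kcal/mol.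

B: And the two sides against each other?

A: The calculation gives a 20.0 kcal/mol reaction energy in electronic energy at B3LYP-D3/TZVP in the gas phase (between the molecules of the two sides, each as the data set optimised it on its own). For the way back it gives a 72.1 kcal/mol reverse barrier in electronic energy at B3LYP-D3/TZVP in the gas phase (above the product as the data set optimised it on its own).

B: Take the verdicts one at a time. The barrier?

A: On the barrier: the blind forecast of 85.0 kcal/mol for the barrier in electronic energy at B3LYP-D3/TZVP in the gas phase (above the reactant as the data set optimised it on its own) lies 7.2 kcal/mol under the calculated value.

B: The oxygen contact?

A: On C5-O6: the blind forecast of 2.10 Å for C5-O6 at the transition state is 0.39 Å shorter than the calculated value.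

B: The hydrogen?

A: On C5-H5: the forecast of 1.35 Å for C5-H5 is 0.13 Å longer than the calculated value and counts as a hit.

B: And the character of the transition state?

A: On its position: the blind forecast that the transition state would be central holds: the transition state is central.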